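`C[N+:3]([BH-:9](c1ccoc1)c1ccoc1)=[CH2:2]`

A: Start with the adduct as drawn. N3 bears a methyl group, a double bond to the methylene carbon C2, and a bond to B9. B9 bears two furan rings and the hydrogen H9. Formally, nitrogen is positive and boron negative.

B: And the step itself?

A: Drawn in full, it is `C[N+:3]([BH-:9](c1ccoc1)c1ccoc1)=[CH2:2]>>C[N:3]([B:9](c1ccoc1)c1ccoc1)[CH3:2]`. The step drawn here, read from left to right, is a hydride shift from boron to carbon in the Lewis adduct of a borane and an imine. The step starts from the Lewis adduct of the borane and the imine, and the B-N bond stays; the saddle point and the path are computed here for that adduct alone, in the gas phase.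

B: So which bonds change in the drawing?

A: H9-C2 forms, B9-H9 breaks, and C2-N3 drops to a single bond. C2 ends as a second methyl group on N3, and both formal charges vanish.

B: Then the open questions are these. How high is the saddle point? Which number do we mean by that? What happens to it when the kind of energy, the method or the medium changes?

A: We need a reference point. Throughout, the level is ωB97M-V/def2-TZVP//B3LYP-D3(BJ)/def2-SVP in the gas phase, the energies are given in electronic energy and a barrier is counted from the reactant at its lowest located minimum, unless something else is named. Carrying H9 from B9 to C2 costs a barrier of 30.8 kcal/mol at ωB97M-V/def2-TZVP//B3LYP-D3(BJ)/def2-SVP in the gas phase, in electronic energy, above the reactant at its lowest located minimum.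

B: What about zero-point energy?

A: With it, the step carries a barrier of 29.2 kcal/mol at ωB97M-V/def2-TZVP//B3LYP-D3(BJ)/def2-SVP in the gas phase, in electronic energy with zero-point energy, above the reactant at its lowest located minimum.

B: Enthalpy?

A: Here the calculation has a barrier of 29.0 kcal/mol at ωB97M-V/def2-TZVP//B3LYP-D3(BJ)/def2-SVP in the gas phase, in enthalpy, above the reactant at its lowest located minimum.

B: And free energy with every mode harmonic?

A: That treatment yields a barrier of 29.5 kcal/mol at ωB97M-V/def2-TZVP//B3LYP-D3(BJ)/def2-SVP in the gas phase, in free energy (harmonic, 1 atm), above the reactant at its lowest located minimum.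

B: What do you mean by the low-mode correction?

A: The treatment after Grimme gives each vibration an entropy between that of a harmonic oscillator and that of a free rotor, nearer the rotor the softer the vibration, while zero-point energy and enthalpy stay harmonic. Applied to this saddle point, it gives a barrier of 29.3 kcal/mol at ωB97M-V/def2-TZVP//B3LYP-D3(BJ)/def2-SVP in the gas phase, in free energy (low modes after Grimme, 1 atm), above the reactant at its lowest located minimum.

B: Now change the standard state.

A: The harmonic treatment then gives a barrier of 29.5 kcal/mol at ωB97M-V/def2-TZVP//B3LYP-D3(BJ)/def2-SVP in the gas phase, in free energy (harmonic, 1 M), above the reactant at its lowest located minimum. The Grimme treatment gives a barrier of 29.3 kcal/mol at ωB97M-V/def2-TZVP//B3LYP-D3(BJ)/def2-SVP in the gas phase, in free energy (low modes after Grimme, 1 M), above the reactant at its lowest located minimum.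

B: Keep the geometries and change the method. What then?

A: Level after level on the same structures (the saddle point and the minima on both sides, from B3LYP-D3(BJ)/def2-SVP), the barrier in electronic energy above the reactant at its lowest located minimum in the gas phase reads 31.5 kcal/mol at B3LYP-D3(BJ)/def2-SVP, 31.6 kcal/mol at B3LYP-D3(BJ)/6-31G(d), 31.5 kcal/mol at ωB97X-D/6-311+G(d,p) and 30.8 kcal/mol at ωB97M-V/def2-TZVP.

B: How does each compare with the method used for the geometries?

A: Set against B3LYP-D3(BJ)/def2-SVP, B3LYP-D3(BJ)/6-31G(d)//B3LYP-D3(BJ)/def2-SVP moves the barrier, counted from the reactant at its lowest located minimum, by 0.1 kcal/mol: the two values count as about the same; both barriers are in electronic energy in the gas phase. Set against B3LYP-D3(BJ)/def2-SVP, ωB97X-D/6-311+G(d,p)//B3LYP-D3(BJ)/def2-SVP moves the barrier, counted from the reactant at its lowest located minimum, by 0.0 kcal/mol: the two values count as about the same; both barriers are in electronic energy in the gas phase.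

B: Now the continuum media.

A: At B3LYP-D3(BJ)/def2-SVP, in electronic energy, a conductor-like polarizable continuum model of acetonitrile in place of the gas phase raises the barrier, counted from the reactant at its lowest located minimum, by 2.3 kcal/mol. At B3LYP-D3(BJ)/def2-SVP, in electronic energy, the SMD (solvation model based on density) continuum model of acetonitrile in place of the gas phase raises the barrier, counted from the reactant at its lowest located minimum, by 2.3 kcal/mol. At B3LYP-D3(BJ)/def2-SVP, in electronic energy, a conductor-like polarizable continuum model of toluene in place of the gas phase raises the barrier, counted from the reactant at its lowest located minimum, by 1.2 kcal/mol. At B3LYP-D3(BJ)/def2-SVP, in electronic energy, the SMD (solvation model based on density) continuum model of toluene in place of the gas phase moves the barrier, counted from the reactant at its lowest located minimum, by 0.9 kcal/mol: the two values count as about the same.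

B: Where does the step lead?

A: The step has a -34.0 kcal/mol reaction energy at B3LYP-D3(BJ)/def2-SVP in the gas phase, in electronic energy, between the minima at the two ends of the path. It also has a -32.6 kcal/mol reaction energy at ωB97M-V/def2-TZVP//B3LYP-D3(BJ)/def2-SVP in the gas phase, in electronic energy, between the minima at the two ends of the path.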